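The question is how the step `[F:5][C:2][F:4].CC(C)(Br)[C:7]#[CH:6]>>CC(C)(Br)[C:7]1=[CH:6][C@:2]1([F:5])[F:4]` runs: what its transition state looks like and what it costs. The forecaster saw only the structures, the bonds that change, the level, the medium and the question; it saw no number from the calculation. As drawn, from left to right, this step is an addition of a singlet carbene to an alkyne (a cyclopropene forms). Partner A is `[F:5][C:2][F:4]`, which bears C2, F4 and F5, and partner B is `[CH:6]#[C:7]C(C)(C)Br`, which bears C6 and C7.

In partner A, C2 carries F4 and F5 and nothing else. In partner B, C6 is the terminal carbon with its hydrogen, C6 and C7 are joined by a triple bond, and C7 carries a tertiary carbon with bromine and two methyl groups. Two bonds form, C2-C6 and C2-C7. The product holds a three-membered ring.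

The forecaster reasoned that the two fluorine atoms would donate lone-pair density into the empty carbene orbital and would leave the carbene stabilised and less electrophilic. It expected a genuine barrier and no barrierless capture. The forecaster argued that a triple bond would hold its electrons tightly and would be a less willing partner than a double bond. The forecaster assumed that bringing two molecules together would add an entropy cost to the free energy.

The approach was expected to be uneven. The forecaster reasoned that the carbene would engage the pi system through the terminal carbon C6 and that positive character would develop at the internal carbon C7. The forecaster judged that the bromine-bearing carbon next to C7 would temper that charge and would leave the direction of attack unchanged. C2-C6 should therefore be considerably shorter than C2-C7 at the transition state. The forecaster argued that closing the ring would release a great deal of energy, so the transition state should be reached early. A triple bond only slightly stretched would go with that picture.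

Now the calculation. For the energies of this step, what follows is free energy (low modes after Grimme, 1 atm) at ωB97M-V/def2-TZVP on geometries from B3LYP-D3(BJ)/def2-SVP in the gas phase wherever nothing else is named, with each barrier counted from the separated molecules. Between the two sides of the step lies a -35.6 kcal/mol reaction energy in free energy (low modes after Grimme, 1 atm) between the separate, relaxed molecules of the two sides at ωB97M-V/def2-TZVP//B3LYP-D3(BJ)/def2-SVP in the gas phase. The saddle point on the path has a single imaginary frequency of 376i cm-1. Its height starts from a 6.1 kcal/mol barrier in electronic energy above the separated molecules at B3LYP-D3(BJ)/def2-SVP in the gas phase. For the climb itself the calculation gives a 24.7 kcal/mol barrier in free energy (low modes after Grimme, 1 atm) above the separated molecules at ωB97M-V/def2-TZVP//B3LYP-D3(BJ)/def2-SVP in the gas phase. The blind forecast of 23.0 kcal/mol for the barrier in free energy (low modes after Grimme, 1 atm) above the separated molecules at ωB97M-V/def2-TZVP//B3LYP-D3(BJ)/def2-SVP in the gas phase was 1.7 kcal/mol too low, which counts as a hit.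

Next comes the geometry of that saddle point. The optimised structure has a C2-C6 distance of 2.50 Å at the transition state. The forecast of 2.10 Å for C2-C6 was 0.40 Å too short. The other new bond shows a C2-C7 distance of 1.95 Å. The forecast of 2.50 Å for C2-C7 was 0.55 Å too long. In the product the ring has a C2-C6 distance of 1.45 Å at the product end of the path and a C2-C7 distance of 1.45 Å. The motion across the saddle point can be read from its imaginary mode: of the stretching of the two forming bonds in the imaginary mode, C2-C7 makes up 77%.

What does each partner pay to reach this shape? The electronic distortion energy of partner A at B3LYP-D3(BJ)/def2-SVP in the gas phase, 0.6 kcal/mol, is smaller than that of partner B, 7.4 kcal/mol. Once the two are in place, the calculation finds an electronic interaction energy of -2.0 kcal/mol between the two distorted partners at the transition state at B3LYP-D3(BJ)/def2-SVP in the gas phase.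

Which pair of frontier orbitals stands closest? The gap from the HOMO of partner B to the LUMO of partner A at B3LYP-D3(BJ)/def2-SVP, 4.9 eV, is smaller than the gap from the HOMO of partner A to the LUMO of partner B at B3LYP-D3(BJ)/def2-SVP, 7.2 eV. Before charge and bonding can be read, the terms need defining: charges are IAO charges and bond orders are Wiberg bond orders in the IAO basis, at B3LYP-D3(BJ)/def2-SVP. Across the two partners, partner A has taken up 0.11 e of charge at the transition state, and partner B has given up 0.11 e of charge at the transition state.

How far have the bonds come at the saddle point? The bond order of C2-C6 at the transition state, 0.36, and that of C2-C7, 0.41, are about the same. The old triple bond shows a bond order of 2.47 for C6-C7 at the transition state. In terms of progress, C2-C6 stands at 34% of its change in bond order, and C2-C7 stands at 41% of its change in bond order. The two forming bonds have made 37% of their change in bond order on average. The blind forecast that the transition state would be early holds: this is an early transition state.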